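`CO[B:3](OC)[CH2:5]/[CH:7]=[CH:8]/C(F)(F)F`

The bond B3-C8 has to form and the bond B3-C5 has to break in `CO[B:3](OC)[CH2:5]/[CH:7]=[CH:8]/C(F)(F)F>>CO[B:3](OC)[C@H:8](C(F)(F)F)[CH:7]=[CH2:5]`. The step drawn here, read from left to right, is a 1,3-borotropic shift of an allylboron compound. Boron carries two methoxy groups on both sides of the arrow, and these stay in place. On the left it is attached to C5, a methylene carbon at one end of a three-carbon chain. C7 stands in the middle of that chain and is doubly bonded to C8, the carbon at the other end, which bears the trifluoromethyl group. On the right boron stands on C8, which keeps the trifluoromethyl group and a hydrogen and has become a stereocentre, while C5 is the methylene end of a vinyl group. In the drawing, C5-C7 rises to a double bond and C7-C8 drops to a single bond. Both sides hold the same atoms.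

The saddle point between these structures and the minima on both sides were optimised at B3LYP-D3(BJ)/def2-SVP in the gas phase, and each other level here is a single point on those geometries. How high is the barrier at each level? What energy separates the two sides? By how much does each single point differ from the geometry's own level?

Unless something else is named, an energy here is an electronic energy at B3LYP-D3(BJ)/def2-SVP in the gas phase, and a barrier is counted from the reactant at its lowest located minimum. For the transfer of boron from C5 to C8, the calculation finds a barrier of 41.7 kcal/mol in electronic energy above the reactant at its lowest located minimum at B3LYP-D3(BJ)/def2-SVP in the gas phase. The first single point yields a barrier of 44.6 kcal/mol in electronic energy above the reactant at its lowest located minimum at B3LYP-D3(BJ)/def2-TZVP//B3LYP-D3(BJ)/def2-SVP in the gas phase. The second single point gives a barrier of 39.4 kcal/mol in electronic energy above the reactant at its lowest located minimum at M06-2X/6-311+G(d,p)//B3LYP-D3(BJ)/def2-SVP in the gas phase. The third single point gives a barrier of 42.3 kcal/mol in electronic energy above the reactant at its lowest located minimum at ωB97X-D/6-311+G(d,p)//B3LYP-D3(BJ)/def2-SVP in the gas phase.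

Now the two sides of the reaction. On the optimised minima, the computed result is a reaction energy of 0.5 kcal/mol in electronic energy between the separate, relaxed molecules of the two sides at B3LYP-D3(BJ)/def2-SVP in the gas phase. The first single point yields a reaction energy of 1.7 kcal/mol in electronic energy between the separate, relaxed molecules of the two sides at B3LYP-D3(BJ)/def2-TZVP//B3LYP-D3(BJ)/def2-SVP in the gas phase. The second single point gives a reaction energy of 0.4 kcal/mol in electronic energy between the separate, relaxed molecules of the two sides at M06-2X/6-311+G(d,p)//B3LYP-D3(BJ)/def2-SVP in the gas phase. The third single point gives a reaction energy of 1.4 kcal/mol in electronic energy between the separate, relaxed molecules of the two sides at ωB97X-D/6-311+G(d,p)//B3LYP-D3(BJ)/def2-SVP in the gas phase.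

The barriers can now be set against the geometry's own level, in the same sequence. For the first single point, in electronic energy in the gas phase, the change from B3LYP-D3(BJ)/def2-SVP to B3LYP-D3(BJ)/def2-TZVP//B3LYP-D3(BJ)/def2-SVP raises the barrier, counted from the reactant at its lowest located minimum, by 2.9 kcal/mol. For the second, in electronic energy in the gas phase, the change from B3LYP-D3(BJ)/def2-SVP to M06-2X/6-311+G(d,p)//B3LYP-D3(BJ)/def2-SVP lowers the barrier, counted from the reactant at its lowest located minimum, by 2.3 kcal/mol. For the third, in electronic energy in the gas phase, the change from B3LYP-D3(BJ)/def2-SVP to ωB97X-D/6-311+G(d,p)//B3LYP-D3(BJ)/def2-SVP moves the barrier, counted from the reactant at its lowest located minimum, by 0.6 kcal/mol, which counts as about the same.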